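`Cl[c:4]1o[cH:2][cH:7][cH:1]1.C/[CH:8]=[CH:5]\C#N`

What has to be known before a barrier can be quoted? To begin with, which atoms take part. The reacting atoms C4, C1, C7, C2, C8 and C5 form a ring of six atoms at the saddle point, and its shape is exo. The chlorofuran `Cl[c:4]1o[cH:2][cH:7][cH:1]1` brings C4, C1, C7 and C2; the nitrile `C/[CH:8]=[CH:5]\C#N` brings C8 and C5. C4 carries the chlorine, C5 the cyano group, C8 the methyl group.

Which bonds must change? Two bonds are new: C4-C5 forms and C2-C8 forms. Inside the furan, C4-C1 drops to a single bond, C7-C2 drops to a single bond, and C1-C7 rises to a double bond. In the alkene, C5-C8 drops to a single bond. The outcome is the oxygen-bridged bicycle `C[C@H:8]1[C@H:2]2O[C@:4](Cl)([CH:1]=[CH:7]2)[C@H:5]1C#N`.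

At which level were the structures found? The saddle point and the minima on both sides were optimised at B3LYP-D3(BJ)/def2-SVP in the gas phase; every other level enters as a single point on those geometries. A convention is needed before any energy appears: unless something else is named, an energy here is an electronic energy at B3LYP-D3(BJ)/def2-SVP in the gas phase, and a barrier is counted from the separated molecules.

How much does the number depend on the level that is named beside it? What does each of the three other levels do to the barrier of this one saddle point? The shifts come before the barriers. With the basis set kept, set against B3LYP-D3(BJ)/def2-SVP, B3LYP/def2-SVP//B3LYP-D3(BJ)/def2-SVP raises the barrier, counted from the separated molecules, by 9.4 kcal/mol, both in electronic energy in the gas phase. Then the other basis set: set against B3LYP-D3(BJ)/def2-SVP, B3LYP-D3(BJ)/def2-TZVP//B3LYP-D3(BJ)/def2-SVP raises the barrier, counted from the separated molecules, by 3.8 kcal/mol, both in electronic energy in the gas phase. Then the third level: set against B3LYP-D3(BJ)/def2-SVP, ωB97X-D/def2-TZVP//B3LYP-D3(BJ)/def2-SVP raises the barrier, counted from the separated molecules, by 6.4 kcal/mol, both in electronic energy in the gas phase.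

And how high is the barrier itself in each case? The starting value is a barrier in electronic energy above the separated molecules at B3LYP-D3(BJ)/def2-SVP in the gas phase that comes to 18.6 kcal/mol. Next in the same order stands a barrier in electronic energy above the separated molecules at B3LYP/def2-SVP//B3LYP-D3(BJ)/def2-SVP in the gas phase that comes to 28.1 kcal/mol. The single point that comes next yields a barrier in electronic energy above the separated molecules at B3LYP-D3(BJ)/def2-TZVP//B3LYP-D3(BJ)/def2-SVP in the gas phase that comes to 22.4 kcal/mol. For the remaining level the calculation finds a barrier in electronic energy above the separated molecules at ωB97X-D/def2-TZVP//B3LYP-D3(BJ)/def2-SVP in the gas phase that comes to 25.0 kcal/mol.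

What of the reaction energy, which rests on the minima of both sides? At the geometry's own level the result is a reaction energy in electronic energy between the separate, relaxed molecules of the two sides at B3LYP-D3(BJ)/def2-SVP in the gas phase that comes to -7.1 kcal/mol. The next level has a reaction energy in electronic energy between the separate, relaxed molecules of the two sides at B3LYP/def2-SVP//B3LYP-D3(BJ)/def2-SVP in the gas phase that comes to 2.1 kcal/mol. After it stands a reaction energy in electronic energy between the separate, relaxed molecules of the two sides at B3LYP-D3(BJ)/def2-TZVP//B3LYP-D3(BJ)/def2-SVP in the gas phase that comes to -2.4 kcal/mol. The series closes with a reaction energy in electronic energy between the separate, relaxed molecules of the two sides at ωB97X-D/def2-TZVP//B3LYP-D3(BJ)/def2-SVP in the gas phase that comes to -8.5 kcal/mol.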